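`C=C[C:8]#[N+:4][O-:5].C[CH:2]=[S:1]`

Let us begin with what stays the same. Both reactions share one partner, `C[CH:2]=[S:1]`, with C2 doubly bonded to S1 and a methyl group on C2. Both also bring the same three-atom chain to it, C8, N4 and O5, with C8 triply bonded to N4, a positive charge on N4 and a negative charge on O5. We put the two reactions on the board: `C=C[C:8]#[N+:4][O-:5].C[CH:2]=[S:1]>>C=C[C:8]1=[N:4][O:5][C@@H:2](C)[S:1]1` for the vinyl member and `[CH:8]#[N+:4][O-:5].C[CH:2]=[S:1]>>C[C@@H:2]1[O:5][N:4]=[CH:8][S:1]1` for the hydrogen member. Reading across either arrow, two new bonds form, C8-S1 and O5-C2. S1-C2 drops to a single bond, C8-N4 ends as a double bond, and a ring of five atoms closes.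

What we change is the group on C8: hydrogen in `[CH:8]#[N+:4][O-:5]`, vinyl in `C=C[C:8]#[N+:4][O-:5]`. C8 gains a bond in this step, C8-S1. The group sits right on that atom.

That leaves us three questions. What happens to the barrier? What do we find at C8, and what at O5 and C2? Where does each reaction end?

We need a convention for the energies: unless something else is named, an energy here is an electronic energy at ωB97M-V/def2-TZVP on geometries from B3LYP-D3(BJ)/def2-SVP in the gas phase, and a barrier is counted from the separated molecules. Now the barrier itself. Going from the hydrogen member to the vinyl member lowers the barrier in electronic energy above the separated molecules at ωB97M-V/def2-TZVP//B3LYP-D3(BJ)/def2-SVP in the gas phase by 2.5 kcal/mol, from 5.0 kcal/mol to 2.5 kcal/mol.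

Next we look at the transition state of each member. For what comes now, by bond order is meant the Wiberg bond order in the IAO basis, by charge the IAO charge, at B3LYP-D3(BJ)/def2-SVP. On its position along the path, the transition state is early in both members.

We start at C8-S1, the new bond on the carbon that carries the group, and then cross the ring to O5-C2, the other new bond. How far has each come in the two members, and what charges sit on O5 and C2? The two members are about the same in the share of its change in bond order that C8-S1 has made, the share of its change in bond order that O5-C2 has made, the charge on O5 and the charge on C2, all at the transition state.

That brings us back to the two ends of the new bond at the group. At the carbon itself, the charge on C8 at the transition state of the vinyl member, 0.05 e, is more positive than that at the transition state of the hydrogen member, -0.13 e. At its partner in that bond, the charge on S1 at the transition state of the hydrogen member, -0.05 e, is more positive than that at the transition state of the vinyl member, -0.08 e.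

Now the end of the step, with both rings closed. For the two products, the reaction energy in electronic energy between the separate, relaxed molecules of the two sides at ωB97M-V/def2-TZVP//B3LYP-D3(BJ)/def2-SVP in the gas phase for the vinyl member, -49.8 kcal/mol, is lower than that for the hydrogen member, -48.6 kcal/mol.

One more look at the two barriers remains. Computed on the same structures, the barrier in electronic energy above the separated molecules at B3LYP-D3(BJ)/def2-SVP in the gas phase for the hydrogen member, 1.4 kcal/mol, is higher than that for the vinyl member, -1.2 kcal/mol.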